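`CC[C@@]1(C(=O)OC)C[C@@H:9]2[CH:8]=[CH:1][C@H:3]1[N:6]=[N:4]2>>CC[C@@]1(C(=O)OC)C[CH:9]=[CH:8][CH:1]=[CH:3]1.[N:4]#[N:6]`

`COC(=O)[C@@]1(CO)C[C@H:9]2[CH:8]=[CH:1][C@@H:3]1[N:6]=[N:4]2>>COC(=O)[C@@]1(CO)C[CH:9]=[CH:8][CH:1]=[CH:3]1.[N:4]#[N:6]`

One class holds both reactions shown: taken from left to right as drawn, either one is a retro-Diels-Alder loss of dinitrogen from the bridged adduct of an azine and an alkene or allene.

The ethyl member and the hydroxymethyl member share the same reacting core. On the left-hand side of each stands one bicyclic molecule, a six-membered carbon ring spanned by a bridge of two nitrogen atoms. This bridge links C9 through N4 and N6 to C3. On the right-hand side of each stand two molecules: dinitrogen and a six-membered carbon ring with two carbon-carbon double bonds. The bonds that differ between the two sides are the same in both reactions. C9-N4 and N6-C3 break, and neither nitrogen atom remains bonded to carbon. C9-C8 and C3-C1 each rise to a double bond, and C1-C8 drops to a single bond. N4-N6, a double bond on the left-hand side, is a triple bond on the right-hand side. The one group that is changed is the ethyl group of the ethyl member, which is a hydroxymethyl group in the hydroxymethyl member. On both sides it stands on the ring carbon that also bears the methyl ester group. That ring carbon is bonded directly to C3 and is linked to C9 through a methylene carbon. The changed group therefore stands next to an atom whose bonds change, with one ring carbon between it and C3.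

What is compared throughout is the electronic reaction energy at B3LYP-D3(BJ)/def2-SVP; either member's reaction energy is a difference between the separate, relaxed molecules of the two sides: right-hand side less left-hand side; lower means further towards the negative; at 1.0 kcal/mol or less apart, two reaction energies are too close to call; the structures of reactants and products were optimised once, in the gas phase, and both media use them.

For the reaction energy in the gas phase the calculation returns -33.6 kcal/mol for the ethyl member and -34.6 kcal/mol for the hydroxymethyl member: a difference of 1.0 kcal/mol, too close to call.

In a conductor-like polarizable continuum model of toluene the reaction energy of the ethyl member is -32.0 kcal/mol and that of the hydroxymethyl member -33.4 kcal/mol; the two differ by 1.4 kcal/mol, with the hydroxymethyl member the lower.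

The difference, the hydroxymethyl member's reaction energy less the ethyl member's, is what a formal exchange would cost or give: the hydroxymethyl member's reaction forwards together with the ethyl member's backwards.

The ethyl member's reaction energy shifts by +1.6 kcal/mol between the gas phase and the conductor-like model of toluene; the hydroxymethyl member's shifts by +1.2 kcal/mol; the difference reads -1.0 kcal/mol in the gas phase and -1.4 kcal/mol in the conductor-like model of toluene and so changes by 0.4 kcal/mol.

In this class, where 416 pairs of 385 reactions are counted, one reaction energy shifts by 1.3 kcal/mol and a pair's difference by 0.2 kcal/mol (median sizes); in eight pairs out of ten the difference changes by 0.4 kcal/mol at most; of 191 pairs with a lower member in the gas phase, that member is still the lower in the conductor-like model of toluene in 179, the other one in none, and the call is too close in 12; this pair is one of the pairs counted for the class.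

For one more pair from the class, the difference in the gas phase serves as the estimate in the conductor-like model of toluene, to within 0.4 kcal/mol eight times out of ten; the lower member stays the lower in 179 of 191 pairs that can be ranked; one reaction energy alone shifts by 1.3 kcal/mol in the median, at least double the 0.2 kcal/mol of a difference; the accuracy of the continuum model is not what these counts test.

The rule, applied to this pair, misses by 0.4 kcal/mol, within the 0.4 kcal/mol allowed; and a ranking is possible in the conductor-like model of toluene (the hydroxymethyl member lower) but not in the gas phase.

How often such an estimate holds was counted on some computed cases of the class; for further cases it may hold less often.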